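Let us put the two molecules on the board and read them slowly. On the left we have `CC(C)(C)C=[C:3]=[O:7]`. A tert-butyl group sits on its terminal carbon, together with one hydrogen, and next to that carbon stands C3, the central ketene carbon, which carries O7. On the right we have `CO[CH:6]=[C:9]=O`. Here a methoxy group sits directly on the terminal carbon C6, which also carries one hydrogen, and next to it stands C9, the central ketene carbon with its own oxygen. The product we draw is `CO[C@H:6]1[C:9](=O)[O:7]/[C:3]1=C\C(C)(C)C`, and it has a four-membered ring. Going round that ring we meet C6, C3, O7 and C9. The methoxy group stays on C6, and the tert-butyl group stands on a carbon outside the ring, double-bonded to C3. Two bonds form, C6-C3 and C9-O7. C6-C9 drops to a single bond. C3-O7 drops to a single bond as well.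

As drawn, from left to right, this step is a [2+2] cycloaddition of two ketenes to a 4-alkylidene beta-lactone (the diketene type).

What would one expect from these structures alone? The forecaster reasoned that the lone pair of the methoxy oxygen would push electron density onto C6. The forecaster mistook that for what makes C6 the nucleophilic end of its ketene: in fact the methoxy lone pair pushes towards the far carbon, C9, and C6 is nucleophilic because of the ketene's own oxygen. The forecaster assumed that C9 would carry acylium-like character. C3 should be the electrophile of the other ketene, and O7 should be its basic site. The forecaster pictured C6 attacking C3 and then O7 swinging onto C9 once that first bond was largely made. The forecaster concluded that the ring closing would unfold past the saddle as a second stage. It judged that the saddle would lie roughly midway along the path. The forecaster argued that the methoxy group should bring the barrier down and that the tert-butyl group should add some cost.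

Now we walk the path from the reactant end, and for that we need our conventions on the board. Here energies are given in electronic energy at B3LYP-D3(BJ)/def2-SVP in the gas phase, unless something else is named, and a barrier is counted from the complex of the two partners. Charges are IAO charges and bond orders are Wiberg bond orders in the IAO basis.

We put the pen on the four ring atoms and note where they stand near the start of the stretch. 3% into the stretch of the path in which the bonds change, the electronic energy at B3LYP-D3(BJ)/def2-SVP in the gas phase stands at 9.7 kcal/mol above the complex of the two partners; C6-C3 is 2.42 Å long (bond order 0.09), C9-O7 is 2.64 Å long (0.03).

Where on the path does the saddle stand? The transition state comes at 33% of the stretch of the path in which the bonds change. The blind forecast that the transition state would be central does not hold: judged by how far the bond changes have come, the transition state is early.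

How high is this saddle? The climb to it comes out as a barrier of 17.2 kcal/mol in electronic energy above the complex of the two partners at B3LYP-D3(BJ)/def2-SVP in the gas phase. Beside it we write a barrier of 18.0 kcal/mol in electronic energy above the complex of the two partners at ωB97M-V/def2-TZVP//B3LYP-D3(BJ)/def2-SVP in the gas phase. For the height, the blind forecast of 22.0 kcal/mol for the barrier in electronic energy above the complex of the two partners at B3LYP-D3(BJ)/def2-SVP in the gas phase was 4.8 kcal/mol too high.

Next we look at the two new bonds at the saddle and compare them. C6-C3 is further along than C9-O7 at the transition state.

Do the two change together or one after the other? C6-C3 is half changed at 38% of the stretch of the path in which the bonds change. C9-O7 is half changed at 65% of that stretch. As to the sequence, the blind forecast that C6-C3 would change before C9-O7 along the path holds: along the path C9-O7 lags behind C6-C3.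

What of the shape of the whole path? The forecast that the path would run in two stages does not hold: the path runs in one stage.

Now the pen moves to the top of the stretch, and we look at the same pair of bonds once more. 97% into the stretch of the path in which the bonds change, the electronic energy at B3LYP-D3(BJ)/def2-SVP in the gas phase stands at 20.2 kcal/mol below the complex of the two partners; C6-C3 is 1.53 Å long (bond order 0.92), C9-O7 is 1.45 Å long (0.90).

The point at 97% of that stretch is not the path's end: its energy stands 12.5 kcal/mol above the minimum at the product end of the path. The calculation gives a -32.7 kcal/mol reaction energy in electronic energy between the minima at the two ends of the path at B3LYP-D3(BJ)/def2-SVP in the gas phase.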